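Look at the reaction as drawn, and at what sits on or next to its reacting atoms: `COC(=O)C[C:4]#[N+:5][S-:3].C/[CH:7]=[CH:2]\C=O>>COC(=O)C[C:4]1=[N:5][S:3][C@@H:2](C=O)[C@H:7]1C`. As drawn, from left to right, this step is a 1,3-dipolar cycloaddition of a nitrile sulfide to an alkene.

Take the nitrile sulfide. It ends in three atoms, C4, N5 and S3, with a triple bond between C4 and N5. N5 carries the formal positive charge and S3 the formal negative charge. S3 is terminal: its one neighbour is N5. What does C4 carry? A methylene group, and that methylene is joined to the carbonyl carbon of a methyl ester. So the ester group stands one carbon away from C4.

Now the alkene. Its double bond runs between C7 and C2, and each of those carbons bears one hydrogen. C7 carries a methyl group. C2 carries an aldehyde group, so a carbonyl carbon is attached directly to a reacting atom here. As drawn, the methyl group and the aldehyde group stand on the same side of the double bond.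

Which atoms meet? C4 meets C7, and S3 meets C2: C4-C7 forms and S3-C2 forms, two new bonds. C4-N5 drops to a double bond, and C7-C2 drops to a single bond. The ester group and the aldehyde group keep all their own bonds.

What is new in the product? A ring of five atoms, C4, N5, S3, C2 and C7, with the formal charges gone. C2 now bears S3 and the aldehyde group, and C7 now bears C4 and the methyl group.

B3LYP-D3(BJ)/def2-SVP, gas phase, for energies, geometries and harmonic frequencies alike; in this class two molecules meet at the saddle point, and both barriers count from the separated molecules. The energy that vibrations keep at absolute zero, the zero-point energy, differs between starting point and saddle point: that difference is added. This reaction's barrier: 2.2 kcal/mol in electronic energy, 3.4 kcal/mol with zero-point energy; the correction is +1.2 kcal/mol. 491 reactions counted for the class: a median correction of +1.0 kcal/mol, four in five between +0.7 kcal/mol and +1.3 kcal/mol. Among these reactions a correction of +1.0 kcal/mol brought the electronic barrier to the one with zero-point energy, within a margin of 0.3 kcal/mol, in at least four cases in five. Here: 2.2 kcal/mol plus 1.0 kcal/mol makes 3.2 kcal/mol, against 3.4 kcal/mol computed: 0.2 kcal/mol apart, inside the margin.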